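How high is the barrier of the step drawn here, and how does that number depend on the kind of energy and on the zero of the count?

In `c1(c([CH:7]=[O:4])cccn1)-c1ccccc1.C/[CH:11]=[CH:5]/[N:3]1CCC[C@H]1[C:6]([OH:2])=O>>c1ccc([C@H:7]([OH:4])[C@@H:11](C)/[CH:5]=[N+:3]2\[C@@H](CCC2)[C:6](=O)[O-:2])c(n1)-c1ccccc1`, the aldehyde carbon C7 carries O4 and sits on a pyridine ring, next to the ring carbon that bears a phenyl group. C11 carries a methyl group and is double-bonded to C5, which sits on the ring nitrogen N3 of the proline unit. The acid group of that unit holds H2 on O2. Between the two sides, C7-C11 forms, O4-H2 forms and H2-O2 breaks. C5-C11 becomes a single bond, N3-C5 becomes a double bond and O4-C7 falls to a single bond. The product as drawn bears a formal positive charge on N3 and a formal negative charge on O2.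

The drawing shows an addition of a proline enamine to an aldehyde.

The forecaster pictured one cyclic transition state in which C11 attacks C7 while the acid hands H2 to O4. The forecaster reasoned that an electron-rich enamine and an aldehyde activated by the pyridine ring should make the attack easy. The forecaster argued that the acid would neutralise the oxygen charge in the same event and spare any free alkoxide. The forecaster assumed that association of the two partners should offset much of the intrinsic cost. For the reaction energy, the forecaster judged that trading a carbonyl pi bond for a carbon-carbon sigma bond would be favourable. It reasoned that the separated charges of the product would cost energy. The forecaster concluded that charges held close within the proline frame and a weak contact of the new hydroxyl group with the carboxylate would recover much of that cost. It concluded that the step should lie downhill overall.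

Now the numbers. The origin of coordinates and energies is OrbMol v2 (a neural network potential). For all that follows, the zero is the isolated molecules, in gas-phase electronic energy, except where stated.

The calculation places the saddle point at a 5.4 kcal/mol barrier, in electronic energy, above the isolated molecules. The blind forecast of 5.0 kcal/mol for the barrier in electronic energy above the isolated molecules turned out 0.4 kcal/mol too low. One initial conformer lies behind the barrier.

The next question is the kind of energy. The treatment of low modes after Grimme gives each vibration an entropy between that of a harmonic oscillator and that of a free rotor, closer to the rotor the softer the vibration, and it leaves zero-point energy and enthalpy harmonic. The step then shows a 21.5 kcal/mol barrier, in free energy (low modes after Grimme, 1 atm and 298 K), above the separate molecules. Free energy instead of electronic energy raises the barrier from the separated molecules by 16.1 kcal/mol.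

The remaining question is the zero of the count. With the other zero, the step shows a 17.7 kcal/mol barrier, in electronic energy, above the complex of both partners. Counting from the complex of the two partners instead of the separated molecules adds 12.3 kcal/mol to the electronic barrier. Its counterpart is a 19.0 kcal/mol barrier, in free energy, above the two partners' complex.

Last comes the product side. This step has a -9.4 kcal/mol reaction energy, in electronic energy, between the isolated, relaxed molecules of both sides. The blind forecast of -9.0 kcal/mol for the reaction energy in electronic energy between the separated, relaxed molecules of the two sides came out 0.4 kcal/mol too high. The step also has a 2.9 kcal/mol reaction energy, in electronic energy, between the path's two minima (counted from the reactants' complex, not from the isolated molecules). The potential was trained to match ωB97M-V in def2-TZVPD. A shift fitted to DFT on steps of this kind lowered the energy of the saddle point by three tenths of a kcal/mol. Zero-point energy is not part of the electronic energies, and a hydrogen moves in this step.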